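On seeing `n12ncnc(N)c1[c:3](Cl)[cH:5][c:6]2[C@@H]1O[C@H](CO)[C@@H](O)[C@@]1(C)O.F[C:1](F)F>>[C@@H]1([C@](C)([C@@H](O[C@@H]1CO)[C:6]1[C@@H:5]([C:3](Cl)=C2C(N)=NC=NN12)[C:1](F)(F)F)O)O`, the forecaster thought of a strongly electrophilic radical attacking an electron-rich ring. In kind, the step is an attack of a small carbon radical at a carbon of a five-membered aromatic ring.

In the substrate the five-membered ring is fused to a six-membered ring that bears the amino group. C3 carries the chlorine, C6 carries the sugar ring, and C5, between them, carries a hydrogen. One new bond is drawn, C5-C1, and it puts the trifluoromethyl group on C5. As drawn, C6-C5 and C5-C3 drop to single bonds in the product, and C6 is the radical centre there.

The forecaster reasoned that a somewhat pyramidal radical would need little reorganization. It reasoned that the amino group would push electron density through the fused rings toward the incoming radical. The forecaster judged that the approach to C5 should face no serious hindrance because C5 carries a hydrogen. The step should be clearly exothermic, since a strong carbon-carbon bond would form and a well-delocalized radical would appear on C6. The forecaster concluded that the transition state should be early. The forecaster assumed that the electronic part of the barrier would be minor and that the free energy barrier would come chiefly from the loss of translational and rotational entropy on bringing two molecules together. An early transition state should also leave the forming C5-C1 bond long, well beyond a normal single bond.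

Before any energy, a note on how to read them: numbers mean gas-phase free energy (298 K, 1 atm, low modes treated after Grimme), counted from the separate molecules. A neural network potential named OrbMol v2 provided both energies and geometries.

How high is the step? The computation shows a barrier that comes to 16.8 kcal/mol. The blind forecast of 9.0 kcal/mol for the barrier proved 7.8 kcal/mol too low. For the whole step the computed figure is a reaction energy of -0.9 kcal/mol between the separated, relaxed molecules of both sides. The path began from one initial conformer.

The ring bonds beside C5 are the next thing to read. The computed geometry has a C6-C5 distance of 1.39 Å at the reactant end and C5-C3 at 1.40 Å at the start of the path. Beside these stand C6-C5 at 1.42 Å at the saddle point and C5-C3 at 1.43 Å at the saddle. Against them stand C6-C5 at 1.51 Å at the product end of the path, C5-C3 at 1.51 Å at the product end of the path and C5-C1 at 1.54 Å at the product end of the path.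

That leaves the new bond at the transition state, and the optimised structure has C5-C1 of length 2.10 Å in the transition state. The guess of 2.35 Å for C5-C1 was 0.25 Å too long. The potential was fitted to ωB97M-V with def2-TZVPD. One shift fitted to DFT on like steps raised the energy of the separated reactants by four tenths of a kcal/mol.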